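Which bonds have to change in `C[c:5]1nc[cH:8][n:4][n:6]1.N#C[C:3]#[C:1]C#N>>C[c:5]1nc[cH:8][c:1](C#N)[c:3]1C#N.[N:4]#[N:6]`, and what stands at each reacting atom?

C5-C3 and C8-C1 have to form, and C5-N6 and N4-C8 have to break. The step drawn here, read from left to right, is a Diels-Alder reaction of a triazine or pyridazine with an alkyne in which dinitrogen leaves in the same kinetic step. From the saddle point the path followed at this level leads down to the aromatic ring and dinitrogen and passes the bicyclic adduct's geometry without stopping at a minimum.

Take the left side atom by atom. The triazine is a six-membered ring of three nitrogens and three carbons, with N4 and N6 as ring neighbours. C5 carries a methyl group and lies between N6 and the third ring nitrogen, which has no label. C8 carries a hydrogen and lies between N4 and an unlabelled ring carbon with a hydrogen of its own. The second molecule is an alkyne: C3 and C1 are its two triple-bonded carbons, and each carries a cyano group.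

Two molecules stand on the right. One is a pyridine, a six-membered ring of five carbons and one nitrogen, made up of C5, the unlabelled nitrogen, the unlabelled carbon, C8, C1 and C3. Its two cyano groups stand on adjacent ring carbons, with C3 next to the methyl-bearing C5 and C1 next to the hydrogen-bearing C8. C3-C1, a triple bond in the alkyne, is a ring bond here. The other molecule is dinitrogen, made up of N4 and N6 alone; N4-N6, a ring bond in the triazine, is a triple bond here.

The energies are electronic, in the gas phase; only the level of the energy changes: the geometries are those of B3LYP-D3(BJ)/def2-SVP; by reaction energy is meant the difference between the separate, relaxed molecules of the two sides. For this step the calculation gives a reaction energy of -102.2 kcal/mol at M06-2X/def2-TZVP and of -104.2 kcal/mol at ωB97M-V/def2-TZVP: the reaction energy shifts by -2.0 kcal/mol. For this class (156 counted steps), the shift has its median at -1.3 kcal/mol; -2.0 kcal/mol to -0.8 kcal/mol holds eight of ten; this step is among those counted and lies at the lower end of that span. For a further step of this class, the reaction energy at ωB97M-V/def2-TZVP is estimated as the one at M06-2X/def2-TZVP less 1.3 kcal/mol, with a margin of 0.7 kcal/mol, as far as that span reaches from the median; what the margin covers is the shift's spread among the counted steps, not the error of either level. Applied to this step, the rule turns -102.2 kcal/mol into -103.5 kcal/mol (less 1.3 kcal/mol), against -104.2 kcal/mol at ωB97M-V/def2-TZVP, a gap of 0.7 kcal/mol, inside the margin.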